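Start with what is drawn around the reacting atoms in `CC(C)[C:2]1=[CH:7][CH2:9][C:6](=[O:4])[C@H:8]1C>>CC(C)/[C:2]([CH:7]=[CH2:9])=[CH:8]/C.[C-:6]#[O+:4]`: C6 carries O4 as a carbonyl group, C8 on one side of it bears a methyl group and one hydrogen, and C9 on its other side is a methylene group. As drawn, from left to right, this step is a cheletropic loss of carbon monoxide from a cyclic ketone to a diene.

What is the reactant, `CC(C)[C:2]1=[CH:7][CH2:9][C:6](=[O:4])[C@H:8]1C`? It is a ketone with a five-membered ring that also holds one carbon-carbon double bond. Where does that double bond stand? Between C2 and C7: C2 carries an isopropyl group and is bonded to C8, while C7 carries one hydrogen and is bonded to C9. C8 is drawn as a stereocentre. What do you find on the product side? Two molecules: the open-chain diene `[CH2:9]=[CH:7]/[C:2](=[CH:8]\C)C(C)C` and carbon monoxide, `[C-:6]#[O+:4]`. Which bonds are gone? C9-C6 breaks and C8-C6 breaks, and C6 leaves the ring with O4. Which bonds are new? No new pair of atoms is joined. In the chain of carbons that remains, C9-C7 rises to a double bond, C2-C8 rises to a double bond, and C7-C2 drops to a single bond. The drawing places the methyl group of C8 and the isopropyl group of C2 on opposite sides of the C2-C8 double bond. And the carbon monoxide? C6 and O4 are joined by a triple bond, with a formal negative charge on C6 and a formal positive charge on O4.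

The energies are electronic, in the gas phase; one set of geometries, optimised at B3LYP-D3(BJ)/def2-SVP, serves both levels; each reaction energy is taken between the separate, relaxed molecules of the two sides. From B3LYP-D3(BJ)/def2-SVP to B3LYP-D3(BJ)/def2-TZVP this step's reaction energy goes from 31.8 kcal/mol to 25.4 kcal/mol, a shift of -6.4 kcal/mol. In this class, with 454 steps counted, the shift has a median of -6.3 kcal/mol, eight of ten from -6.9 kcal/mol to -5.6 kcal/mol; among those counted, this step lies inside that span. With a further step of this class in hand, the reaction energy at B3LYP-D3(BJ)/def2-TZVP is estimated as the one at B3LYP-D3(BJ)/def2-SVP less 6.3 kcal/mol, give or take 0.7 kcal/mol, as far as that span reaches from the median; the margin is on the shift between the two levels alone, not on how accurate either level is. Applied to this step, the rule turns 31.8 kcal/mol into 25.5 kcal/mol (less 6.3 kcal/mol), where B3LYP-D3(BJ)/def2-TZVP gives 25.4 kcal/mol; 0.1 kcal/mol apart, inside the margin.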